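Student: How high is the barrier of this step, and how far does the number differ from one level of theory to another?

Tutor: Begin with the bonds in `Cl/[CH:4]=[CH:5]\[CH:6]=[CH2:7].FC[CH:1]=[O:3]>>FC[C@@H:1]1[CH2:7][CH:6]=[CH:5][C@@H:4](Cl)[O:3]1`: C7-C1 and C4-O3 are the two that have to be made. Now read the drawing for what else has to alter. C1-O3 drops to a single bond. C7-C6 drops to a single bond, C5-C4 drops to a single bond, and C6-C5 rises to a double bond. The product is `FC[C@@H:1]1[CH2:7][CH:6]=[CH:5][C@@H:4](Cl)[O:3]1`. Walk round its ring: O3, C1, C7, C6, C5, C4 and back to O3, six atoms in all. The chlorine stays on C4, and the fluoromethyl group stays on C1.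

As drawn, from left to right, this step is a hetero-Diels-Alder reaction of a diene with a heterodienophile.

At the saddle point the reacting atoms form a ring of six atoms, and its shape is endo. That saddle point and the minima on both sides were optimised at B3LYP-D3(BJ)/def2-SVP in the gas phase; every other level here is a single point on those geometries. Two questions are open. How high does the saddle point lie above the separated molecules at each level? And how large is the shift between the levels?

Unless something else is named, an energy here is an electronic energy at B3LYP-D3(BJ)/def2-SVP in the gas phase and a barrier is counted from the separated molecules. Starting from the level of the geometry, the step has a barrier of 22.0 kcal/mol above the separated molecules, in electronic energy at B3LYP-D3(BJ)/def2-SVP in the gas phase. Taking the other basis set next, the calculation arrives at a barrier of 26.6 kcal/mol above the separated molecules, in electronic energy at B3LYP-D3(BJ)/def2-TZVP//B3LYP-D3(BJ)/def2-SVP in the gas phase. The remaining level, with its other name in front, yields a barrier of 26.6 kcal/mol above the separated molecules, in electronic energy at ωB97X-D/def2-SVP//B3LYP-D3(BJ)/def2-SVP in the gas phase.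

Now the two ends of the path, from the reactants to the ring. The level of the geometry gives a reaction energy of -34.5 kcal/mol between the separate, relaxed molecules of the two sides, in electronic energy at B3LYP-D3(BJ)/def2-SVP in the gas phase. Beside it stands a reaction energy of -27.3 kcal/mol between the separate, relaxed molecules of the two sides, in electronic energy at B3LYP-D3(BJ)/def2-TZVP//B3LYP-D3(BJ)/def2-SVP in the gas phase. The last entry in this series is a reaction energy of -39.3 kcal/mol between the separate, relaxed molecules of the two sides, in electronic energy at ωB97X-D/def2-SVP//B3LYP-D3(BJ)/def2-SVP in the gas phase.

That leaves the second question, taken against the level of the geometry and in the same order. From B3LYP-D3(BJ)/def2-SVP to B3LYP-D3(BJ)/def2-TZVP//B3LYP-D3(BJ)/def2-SVP the barrier, counted from the separated molecules, rises by 4.6 kcal/mol; both barriers are in electronic energy in the gas phase. For the remaining level, from B3LYP-D3(BJ)/def2-SVP to ωB97X-D/def2-SVP//B3LYP-D3(BJ)/def2-SVP the barrier, counted from the separated molecules, rises by 4.6 kcal/mol; both barriers are in electronic energy in the gas phase. Outside that comparison, ωB97M-V/def2-TZVP, which benchmarks usually find more accurate, gives this step a barrier of 28.5 kcal/mol and a reaction energy of -34.3 kcal/mol on the same geometries.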